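`O=[N+]([O-])c1ccc([N:1]=[N+:8]=[N-:9])cc1.C[C:3]#[C:2]C(F)F`

I start with the ring. Five reacting atoms form it at the transition state: N1, N8, N9, C3 and C2. I write the step down as drawn: `O=[N+]([O-])c1ccc([N:1]=[N+:8]=[N-:9])cc1.C[C:3]#[C:2]C(F)F>>C[c:3]1[n:1](-c2ccc([N+](=O)[O-])cc2)[n:8][n:9][c:2]1C(F)F`. The step drawn here, read from left to right, is a 1,3-dipolar cycloaddition of an azide to an alkyne.

N1 carries the aryl ring with the nitro group, and N1, N8 and N9 make a chain. C3 carries the methyl group. C2 carries the difluoromethyl group. These two carbons share a triple bond. Two bonds form: N1-C3 and N9-C2. The product holds all five atoms in one ring, with the aryl group still on N1.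

Now the questions. How high is the barrier of this one saddle point? What happens to that number as I move from one kind of energy to the next? Which way does each move go? And where does the step end?

I need common ground before any number. What follows is electronic energy at ωB97M-V/def2-TZVP on geometries from B3LYP-D3(BJ)/def2-SVP in the gas phase, with each barrier counted from the complex of the two partners, wherever nothing else is named. I begin with a barrier that comes to 25.4 kcal/mol above the complex of the two partners, in electronic energy at ωB97M-V/def2-TZVP//B3LYP-D3(BJ)/def2-SVP in the gas phase.

Zero-point energy is the next term. With it I get a barrier that comes to 25.4 kcal/mol above the complex of the two partners, in electronic energy with zero-point energy at ωB97M-V/def2-TZVP//B3LYP-D3(BJ)/def2-SVP in the gas phase. Going from electronic energy to electronic energy with zero-point energy at B3LYP-D3(BJ)/def2-SVP in the gas phase moves the barrier, counted from the complex of the two partners, by 0.0 kcal/mol: the two values count as about the same.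

The next term brings a barrier that comes to 24.4 kcal/mol above the complex of the two partners, in enthalpy at ωB97M-V/def2-TZVP//B3LYP-D3(BJ)/def2-SVP in the gas phase. Going from electronic energy to enthalpy at B3LYP-D3(BJ)/def2-SVP in the gas phase moves the barrier, counted from the complex of the two partners, by 1.0 kcal/mol: the two values count as about the same.

The next barrier is the reversible work, at constant temperature and pressure, that carries the system to the saddle point, and it is the quantity that enters the rate constant. The calculation reaches a barrier that comes to 26.8 kcal/mol above the complex of the two partners, in free energy (harmonic, 1 atm) at ωB97M-V/def2-TZVP//B3LYP-D3(BJ)/def2-SVP in the gas phase. Going from electronic energy to free energy (harmonic, 1 atm) at B3LYP-D3(BJ)/def2-SVP in the gas phase raises the barrier, counted from the complex of the two partners, by 1.4 kcal/mol.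

I change the treatment of the low modes next. That change brings a barrier that comes to 26.3 kcal/mol above the complex of the two partners, in free energy (low modes after Grimme, 1 atm) at ωB97M-V/def2-TZVP//B3LYP-D3(BJ)/def2-SVP in the gas phase. Going from electronic energy to free energy (low modes after Grimme, 1 atm) at B3LYP-D3(BJ)/def2-SVP in the gas phase moves the barrier, counted from the complex of the two partners, by 0.9 kcal/mol: the two values count as about the same.

One setting remains, the standard state. I keep the harmonic treatment and get a barrier that comes to 26.8 kcal/mol above the complex of the two partners, in free energy (harmonic, 1 M) at ωB97M-V/def2-TZVP//B3LYP-D3(BJ)/def2-SVP in the gas phase. I go back to the Grimme treatment and land on a barrier that comes to 26.3 kcal/mol above the complex of the two partners, in free energy (low modes after Grimme, 1 M) at ωB97M-V/def2-TZVP//B3LYP-D3(BJ)/def2-SVP in the gas phase.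

Last question: where does the step lead? The step yields a reaction energy that comes to -62.7 kcal/mol between the minima at the two ends of the path, in electronic energy at B3LYP-D3(BJ)/def2-SVP in the gas phase. It also yields a reaction energy that comes to -66.5 kcal/mol between the minima at the two ends of the path, in electronic energy at ωB97M-V/def2-TZVP//B3LYP-D3(BJ)/def2-SVP in the gas phase.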